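What would somebody make of `[H]/N=[C:1](/C/[CH:3]=[N:4]/C)[N:7](C)N>>[H]/N=[C:1]1/C[CH:3]1[N:4](C)[N:7](C)N` on seeing only the drawn structures? The forecaster pictured the hydrazinyl nitrogen handed from the amidine carbon to the imine nitrogen while the carbon frame would close into a small ring.

What do the drawings themselves say? In the reactant `[H]/N=[C:1](/C/[CH:3]=[N:4]/C)[N:7](C)N`, N7 is bonded to C1 and bears a methyl group and an amino group. C1 and C3 are joined through one methylene carbon. C3 and N4 share a double bond, and N4 bears a methyl group. In the product `[H]/N=[C:1]1/C[CH:3]1[N:4](C)[N:7](C)N`, a three-membered carbon ring is present. Between the two drawings C1-C3 forms, N7-N4 forms and N7-C1 breaks, and C3-N4 drops to a single bond. The four reacting atoms make a ring of four at the transition state.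

How costly did the forecaster think this would be? The forecaster reasoned that the new nitrogen-nitrogen bond would be weak and that three nitrogens in a row would repel one another through their lone pairs. It reasoned that the small ring would be dear to close and that the exocyclic imine would make it dearer. The forecaster argued that the bond to be broken would be strengthened by conjugation with the imino group. The forecaster concluded that the product should lie above the reactant and that the barrier should be high.

What look did it give the transition state? The forecaster assumed that the cost of the small ring would have to be paid at the saddle point. It therefore expected a late transition state, with the breaking bond stretched and the new nitrogen-nitrogen contact fairly short.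

What does the geometry of the saddle point look like? The calculation gives lengths of 1.78 Å for C1-C3 and 1.96 Å for N7-N4 and 2.03 Å for N7-C1 at the transition state.

How far have the bonds changed there? For this question the bond orders are of Wiberg's kind, in the IAO basis and the charges are IAO charges, at B3LYP-D3(BJ)/def2-SVP on the data set's geometries. The calculation gives C1-C3 with a bond order of 0.56 at the transition state, N7-N4 with a bond order of 0.50 and N7-C1 with a bond order of 0.41. The former double bond appears as C3-N4 with a bond order of 1.28. On the shares of change: C1-C3 stands at 59% of its change in bond order, N7-N4 stands at 50% of its change in bond order, and N7-C1 stands at 61% of its change in bond order. On the three as a group: the three forming and breaking bonds have made 57% of their change in bond order on average. The calculation also gives a synchronicity of 0.94 at the transition state.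

How high is the barrier? For the energies, the level is B3LYP-D3/TZVP in the gas phase and the energies are given in electronic energy, unless something else is named; a barrier is counted from the reactant as the data set optimised it on its own. Bond orders and charges are ours, at B3LYP-D3(BJ)/def2-SVP on the geometries of the RGD1 data set; the energies are that set's own, at B3LYP-D3/TZVP; the set assigned the saddle point to this reaction with a trained classifier, and it reports no path followed from it at a DFT level. The calculation gives a 103.0 kcal/mol barrier in electronic energy at B3LYP-D3/TZVP in the gas phase (above the reactant as the data set optimised it on its own). Between the two sides it gives a 56.8 kcal/mol reaction energy in electronic energy at B3LYP-D3/TZVP in the gas phase (between the molecules of the two sides, each as the data set optimised it on its own). For the back reaction it gives a 46.2 kcal/mol reverse barrier in electronic energy at B3LYP-D3/TZVP in the gas phase (above the product as the data set optimised it on its own).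

What became of the forecast, item by item? On the barrier: the blind forecast of 45.0 kcal/mol for the barrier in electronic energy at B3LYP-D3/TZVP in the gas phase (above the reactant as the data set optimised it on its own) lies 58.0 kcal/mol under the calculated value. On the position of the saddle point: the blind forecast that the transition state would be late does not hold: the saddle point is central. On the forming nitrogen-nitrogen bond: the blind forecast of 1.90 Å for N7-N4 at the transition state is 0.06 Å shorter than the calculated value and counts as a hit. On the breaking bond: the forecast of 2.10 Å for N7-C1 is 0.07 Å longer than the calculated value and counts as a hit.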